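What happens, bond by bond, in the step `C/[N+:1]([CH2-:7])=[CH:2]\[C:4](C)=O.COC[N:6]=[CH2:9]>>COC[N:6]1[CH2:7][N:1](C)[C@@H:2]([C:4](C)=O)[CH2:9]1`, and how high is its barrier?

On the left, C2 is double-bonded to N1 and carries one hydrogen and C4, the carbonyl carbon of an acetyl group. N1 has the formal positive charge and bears a methyl group as well as C7, a methylene end with the formal negative charge. In the other molecule, N6 carries a methoxymethyl group and is double-bonded to C9, which bears two hydrogens. C7 bears two hydrogens as well, so the two methylene ends have no substituent.

As drawn, from left to right, this step is a 1,3-dipolar cycloaddition of an azomethine ylide to an imine.

Partner A is `[CH2-:7]/[N+:1](C)=[CH:2]/[C:4](C)=O`, which bears N1, C2, C4 and C7, and partner B is `[CH2:9]=[N:6]COC`, which bears N6 and C9.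

Two bonds form, C2-C9 and C7-N6. C9-N6 and N1-C2 each drop to a single bond. The product as drawn holds a five-membered ring of three carbons and two nitrogens. The methyl group on N1, the acetyl group on C2 and the methoxymethyl group on N6 all stay in place in that ring.

Three questions are open. What does the transition state look like, which partner gives up electrons, and what does it cost to bend each partner into shape?

The optimised transition state has lengths of 2.37 Å for C2-C9 and 2.08 Å for C7-N6 at the transition state. For comparison, the finished ring has C2-C9 at 1.55 Å at the product end of the path and C7-N6 at 1.46 Å. The transition state's shape is endo, with the acetyl carbonyl group s-cis to the N1-C2 double bond.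

Charges are IAO charges and bond orders are Wiberg bond orders in the IAO basis, at B3LYP-D3(BJ)/def2-SVP. How far has each new bond come? The bond order of C2-C9 at the transition state, 0.30, is smaller than that of C7-N6, 0.37. C2-C9 has made 28% of its change in bond order at the transition state, and C7-N6 has made 35% of its change in bond order. Taking the pair, on average the two forming bonds stand at 32% of their change in bond order. The remaining bonds of the reacting frame show a bond order of 1.58 for C9-N6, a bond order of 1.18 for C2-C4 and a bond order of 1.41 for C7-N1.

Where between reactant and product does this saddle point lie, and does the path pause on the way? The transition state is early, and the path has a single stage.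

Which partner gives up electrons? Partner A has given up 0.09 e of charge at the transition state, and partner B has taken up 0.09 e of charge at the transition state. At the methylene end of partner A, the calculation pairs C7 with a charge of -0.21 e at the reactant end of the path with C7 with a charge of -0.11 e at the transition state.

Energies come next, and here the level is ωB97M-V/def2-TZVP//B3LYP-D3(BJ)/def2-SVP in the gas phase, energies are told in free energy (harmonic, 1 atm) and a barrier is measured from the separated molecules, save where something else is named. What does the bending cost? The electronic distortion energy of partner B at B3LYP-D3(BJ)/def2-SVP in the gas phase, 5.8 kcal/mol, is smaller than that of partner A, 12.3 kcal/mol. Next comes an electronic interaction energy of -21.0 kcal/mol between the two distorted partners at the transition state at B3LYP-D3(BJ)/def2-SVP in the gas phase.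

How high is the step? The calculation finds a 16.0 kcal/mol barrier at ωB97M-V/def2-TZVP//B3LYP-D3(BJ)/def2-SVP in the gas phase, in free energy (harmonic, 1 atm), above the separated molecules. Where does it end? The step closes with a -35.5 kcal/mol reaction energy at ωB97M-V/def2-TZVP//B3LYP-D3(BJ)/def2-SVP in the gas phase, in free energy (harmonic, 1 atm), between the separate, relaxed molecules of the two sides.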